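The reactant `[H]/[N:1]=[C:9]1/CCC(C)/[C:2](=[N:7]/[H])[O:4]1` is a six-membered ring in which the oxygen O4 sits between two carbons, C2 and C9. Each of these carbons bears an imino group outside the ring: N7 with its hydrogen H7 on C2, and N1 with a hydrogen of its own on C9. The ring carbon next to C2 carries a methyl group, and two methylene groups close the ring back to C9.

Which bonds have to change to give `CC(CC[C:9]([NH2:1])=[O:4])[C:2]#[N:7]`? C2-O4 breaks, which opens the ring. N7-H7 breaks and N1-H7 forms, so the hydrogen is found on the other nitrogen in the product. As drawn, C2-N7 rises to a triple bond, C9-O4 rises to a double bond, and C9-N1 drops to a single bond. The product is an open chain with a cyano group at one side and a primary amide group at the other. The atoms H7, N7, C2, O4, C9 and N1 make up a ring of six at the transition state.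

What would one expect from the structures alone? The forecaster reasoned that the hydrogen shift between two basic nitrogens should be easy and should begin early. It pictured H7 roughly in the middle between the two nitrogens, while the carbon-oxygen bond was expected to be only stretched. The forecaster concluded that N1-H7 would be the more advanced of the two bonds.

On the height of the barrier, the forecaster argued that the new triple bond and the carbonyl group should place the product well below the reactant, and that this would bring the barrier down. The forecaster thought that the loss of a carbon-oxygen single bond and the imperfect shape of the six-atom ring would keep the barrier from being small.

How long are the three bonds at the saddle point? The calculation gives 1.85 Å for N1-H7 and 1.09 Å for N7-H7 and 2.20 Å for C2-O4 at the transition state. For the new bond to hydrogen, the forecast of 1.30 Å for N1-H7 is 0.55 Å shorter than the calculated value. For the ring bond that opens, the forecast of 1.85 Å for C2-O4 is 0.35 Å shorter than the calculated value.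

How far has each bond changed there? A word on the measures comes before the answer: the charges are IAO charges and the bond orders are of Wiberg's kind, in the IAO basis, at B3LYP-D3(BJ)/def2-SVP on the data set's geometries. For the ring bond, C2-O4 stands at 76% of its change in bond order at the transition state. For the two bonds to hydrogen, N1-H7 stands at 16% of its change in bond order, and N7-H7 stands at 22% of its change in bond order. The bond orders themselves show the contrast between the two breaking bonds: the bond order of C2-O4 at the transition state, 0.23, is smaller than that of N7-H7, 0.71. On the two bonds that were compared: the blind forecast that N1-H7 would be further along than C2-O4 at the transition state does not hold: C2-O4 is further along than N1-H7 at the transition state.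

What do the flanking bonds show in the same picture? The calculation finds a bond order of 2.44 for C2-N7 at the transition state, next to a bond order of 1.37 for C9-O4 and a bond order of 1.55 for C9-N1.

Where does the charge sit when the ring bond is stretched like this? The two atoms of that bond carry a charge of 0.33 e on C2 and a charge of -0.55 e on O4. The nitrogen that receives the hydrogen has a charge of -0.59 e on N1.

Which side does the saddle point look like? Averaged over the bonds, the three forming and breaking bonds have made 38% of their change in bond order on average, and the saddle point is early.

How high is the barrier? The convention for the energies is this: the level is B3LYP-D3/TZVP in the gas phase and the energies are given in electronic energy, unless something else is named; a barrier is counted from the reactant as the data set optimised it on its own. The RGD1 data set reports no path followed from this saddle point at a DFT level; it assigned the saddle point to this reaction with a trained classifier; the energies, at B3LYP-D3/TZVP, are the set's own, and the bond orders and charges are ours, at B3LYP-D3(BJ)/def2-SVP on the set's geometries. The calculation gives a barrier of 51.7 kcal/mol in electronic energy at B3LYP-D3/TZVP in the gas phase (above the reactant as the data set optimised it on its own). On this height: the blind forecast of 33.0 kcal/mol for the barrier in electronic energy at B3LYP-D3/TZVP in the gas phase (above the reactant as the data set optimised it on its own) lies 18.7 kcal/mol under the calculated value.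

How do the two sides compare? The calculation gives a reaction energy in electronic energy at B3LYP-D3/TZVP in the gas phase (between the molecules of the two sides, each as the data set optimised it on its own) that comes to -18.1 kcal/mol. For the way back from the open chain, the calculation gives a reverse barrier of 69.7 kcal/mol in electronic energy at B3LYP-D3/TZVP in the gas phase (above the product as the data set optimised it on its own).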